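The bonds to be made in `Fc1ccccc1[C:9]#[N+:1][S-:3].C1CC1[C:2]#[CH:5]>>Fc1ccccc1-[c:9]1[n:1][s:3][cH:5][c:2]1C1CC1` are C9-C2 and S3-C5. The step drawn here, read from left to right, is a 1,3-dipolar cycloaddition of a nitrile sulfide to an alkyne. The left side holds two separate molecules. One is the nitrile sulfide, which bears a formal positive charge on N1 and a formal negative charge on S3, and in which C9-N1 is drawn as a triple bond. Its C9 carries an ortho-fluorophenyl group, and S3 carries no substituent. The other molecule is cyclopropylacetylene, a terminal alkyne whose triple bond is C2-C5. There C2 carries the cyclopropyl group and C5 carries a hydrogen. The new bond C9-C2 joins the carbon end of the nitrile sulfide to the substituted alkyne carbon, and the new bond S3-C5 joins its sulfur end to the terminal alkyne carbon. The right side holds one molecule, an isothiazole, whose five-membered ring bears no formal charge. The drawing marks no bond as breaking outright. What is gone on the product side are the two triple bonds: C9-N1 and C2-C5 stand there as bonds of the isothiazole ring. The formal charges on N1 and S3 are gone as well. The new bond C9-C2 places the ortho-fluorophenyl and cyclopropyl groups on neighbouring ring carbons, and the new bond S3-C5 places the hydrogen of C5 on the ring carbon bonded to sulfur. The two reaction energies told here are taken between the separate, relaxed molecules of the two sides, as the product side's energy less the reactant side's; the level is B3LYP-D3(BJ)/def2-SVP in the gas phase, for geometries and harmonic frequencies too; throughout this class two molecules become one. This step has an electronic reaction energy of -78.4 kcal/mol; with zero-point energy it stands at -74.3 kcal/mol: a correction of +4.1 kcal/mol. The correction is a change in zero-point energy, the energy that every vibration keeps even at absolute zero: one molecule made from two has more vibrations than the two had together. Leaving the class aside and counting all 22,029 computed steps in which two molecules become one, none larger than 28 non-hydrogen atoms, +4.5 kcal/mol is the median correction, and from +3.4 kcal/mol to +5.6 kcal/mol lie four in five; a step of an unknown class can go by this: add 4.5 kcal/mol to its electronic reaction energy, give or take 1.1 kcal/mol. That count is mostly of cycloadditions, though, and a whole class of any kind can lie outside its margin. Within the class, over 396 counted steps, the correction has its median at +4.1 kcal/mol; +3.6 kcal/mol to +4.8 kcal/mol holds four of five; this step lies inside that range. On a further step of the class the estimate of the reaction energy with zero-point energy is its electronic reaction energy plus 4.1 kcal/mol, give or take 0.7 kcal/mol, as far as that range reaches from the median; neither margin says how accurate a reaction energy is at this level: each measures the spread of the correction. This step by the coarser rule: -73.9 kcal/mol, against -74.3 kcal/mol from the calculation, a gap of 0.4 kcal/mol, inside that rule's margin of 1.1 kcal/mol. With the class's median, -78.4 kcal/mol plus 4.1 kcal/mol, the estimate for this step, -74.3 kcal/mol, meets the computed value to the tenth; here the class's rule comes nearer.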